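How high is the barrier of the step `FC(F)C/[C:9](=[O+:6]/[O-:3])[CH2:7]C(F)F>>FC(F)C/[C:9]([O:6][OH:3])=[CH:7]/C(F)F`, and what does its transition state look like?

The forecaster reasoned from the structures alone that O3 would reach across to C7 and take H7 in a cyclic arrangement of O3, O6, C9, C7 and H7. As drawn, from left to right, this step is a 1,4-shift of a hydrogen from the syn alkyl group of a carbonyl oxide to its end oxygen.

The drawing can be read atom by atom. On the left, C9 is double-bonded to O6, and O6 is bonded to O3, with a positive formal charge on O6 and a negative one on O3. C9 also carries two arms of the same make, each a methylene carbon bearing a difluoromethyl group, and C7 belongs to one of them. C7 holds H7, a second hydrogen and its difluoromethyl group. On the right, both formal charges are gone, O3 carries the former H7 and O6 remains bonded to O3. The drawing demands that H7-C7 breaks and that H7-O3 forms. C7-C9 rises to a double bond, and C9-O6 drops to a single bond.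

The forecaster expected the barrier to be set mainly by the cost of bending O3 and H7 toward each other and by the partial breaking of the bond from C7 to H7. It thought that this bond would be only modestly weakened by the neighbouring carbonyl oxide carbon. The forecaster reasoned that the difluoromethyl group on C7 should make H7 slightly more acidic and should steady negative character on C7 as H7 departs. It also reasoned that the same group would pull density from the nascent double bond, which would be mildly unfavourable. The forecaster concluded that these effects would largely cancel, so the barrier should lie close to that of a plain dialkyl carbonyl oxide.

For the geometry, the forecaster expected H7 to stand roughly midway between C7 and O3. It expected the bond to C7 to be stretched and the bond to O3 to be still clearly elongated relative to its final length. Such a transition state would sit centrally on the path and would look neither like the reactant nor like the product.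

Now to the calculation. What follows is electronic energy at ωB97M-V/def2-TZVP on geometries from B3LYP-D3(BJ)/def2-SVP in the gas phase wherever nothing else is named, with each barrier counted from the reactant at its lowest located minimum. The saddle point of the step has a single imaginary frequency of 1566i cm-1. Between the two sides the calculation finds a -19.3 kcal/mol reaction energy in electronic energy between the separate, relaxed molecules of the two sides at ωB97M-V/def2-TZVP//B3LYP-D3(BJ)/def2-SVP in the gas phase.

How far does the medium move the climb? Going from the gas phase to a conductor-like polarizable continuum model of acetonitrile at B3LYP-D3(BJ)/def2-SVP, in electronic energy, raises the barrier, counted from the reactant at its lowest located minimum, by 1.4 kcal/mol. Next, going from the gas phase to the SMD (solvation model based on density) continuum model of acetonitrile at B3LYP-D3(BJ)/def2-SVP, in electronic energy, moves the barrier, counted from the reactant at its lowest located minimum, by 0.9 kcal/mol, which counts as about the same. Turning to the other medium, going from the gas phase to a conductor-like polarizable continuum model of toluene at B3LYP-D3(BJ)/def2-SVP, in electronic energy, moves the barrier, counted from the reactant at its lowest located minimum, by 0.7 kcal/mol, which counts as about the same. Then, going from the gas phase to the SMD (solvation model based on density) continuum model of toluene at B3LYP-D3(BJ)/def2-SVP, in electronic energy, moves the barrier, counted from the reactant at its lowest located minimum, by 0.4 kcal/mol, which counts as about the same.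

Now the height itself, on one fixed set of structures. With the saddle point and the minima on both sides kept as optimised at B3LYP-D3(BJ)/def2-SVP, the barrier in electronic energy above the reactant at its lowest located minimum in the gas phase comes to 18.2 kcal/mol at B3LYP-D3(BJ)/def2-SVP, 20.8 kcal/mol at B3LYP/6-31G(d), 18.3 kcal/mol at M06-2X/def2-TZVP, 18.5 kcal/mol at ωB97X-D/def2-TZVP and 17.1 kcal/mol at ωB97M-V/def2-TZVP. The blind forecast of 17.5 kcal/mol for the barrier in electronic energy above the reactant at its lowest located minimum at ωB97M-V/def2-TZVP//B3LYP-D3(BJ)/def2-SVP in the gas phase came out 0.4 kcal/mol too high, which counts as a hit.

The geometry of the saddle point comes next, beginning with the bond that breaks. The path opens with an H7-C7 distance of 1.10 Å at the reactant end of the path. The optimised saddle point has an H7-C7 distance of 1.38 Å at the transition state. The forecast of 1.36 Å for H7-C7 came out 0.02 Å too short, which counts as a hit.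

On the oxygen side, the path closes with an H7-O3 distance of 0.98 Å at the product end of the path. The saddle point has an H7-O3 distance of 1.32 Å at the transition state. The forecast of 1.27 Å for H7-O3 came out 0.05 Å too short, which counts as a hit.

The motion across the saddle can be split between these two bonds. Of the stretching of the two forming and breaking bonds in the imaginary mode, H7-O3 makes up 57%, and of the stretching of the two forming and breaking bonds in the imaginary mode, H7-C7 makes up 43%.

What remains is the look of the transition state. Bond orders are Wiberg bond orders in the IAO basis and charges are IAO charges, at B3LYP-D3(BJ)/def2-SVP. The two bonds to the moving hydrogen show H7-O3 with a bond order of 0.41 at the transition state and H7-C7 with a bond order of 0.46. The heavy-atom frame shows C7-C9 with a bond order of 1.28 and C9-O6 with a bond order of 1.34. H7-O3 has covered 48% of the way to its product bond order, and H7-C7 has covered 49% of the way to its product bond order. On average the two forming and breaking bonds stand at 48% of their change in bond order, and the step has a synchronicity of 0.99 at the transition state. H7-C7 and H7-O3 are about equally far along at the transition state, and along the path the bonds change in one stage. The blind forecast that the transition state would be central holds: this is a central transition state.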